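At the reactant end of the path no bond has started to change, and all four ring carbons are still bonded in a closed ring. The step as drawn is `O=[C:9]1[CH:2]=[C:1](C(F)(F)F)[C@H:7]1Oc1ccccc1>>O=[C:9]=[CH:2]/[C:1](C(F)(F)F)=[CH:7]\Oc1ccccc1`.

The step drawn here, read from left to right, is an electrocyclic ring opening of a cyclobutenone to a vinylketene.

What is the molecule at this end? It is `O=[C:9]1[CH:2]=[C:1](C(F)(F)F)[C@H:7]1Oc1ccccc1`, a four-membered carbon ring that carries a ketone. The ring runs C9, C2, C1, C7 and back to C9. C9 is the carbonyl carbon, with its oxygen outside the ring. The one double bond of the ring joins C2 and C1.

What sits on these four carbons? C9 bears nothing beyond its carbonyl oxygen. C2 bears one hydrogen. C1 bears the trifluoromethyl group. C7 bears one hydrogen and a phenoxy group, attached through the oxygen, and C7 is the stereocentre of the drawing. The two substituents therefore stand on neighbouring ring atoms, C1 and C7, and C7 is also bonded to the carbonyl carbon. None of the bonds within these two groups changes in the drawing, and neither do their bonds to the ring.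

Which bond is lost? C9-C7 breaks. It is the one bond that breaks in this step, and no bond forms between atoms that were unbonded in the reactant. The ring is thereby opened, and the four carbons become a chain: C9, C2, C1, C7.

What becomes of the remaining ring bonds? C9-C2 rises to a double bond. C1-C7 rises to a double bond. C2-C1 drops to a single bond.

What stands at the product end? It is `O=[C:9]=[CH:2]/[C:1](=[CH:7]\Oc1ccccc1)C(F)(F)F`, a vinylketene and an isomer of the reactant: no atom has left or joined. C9 now has double bonds to its oxygen and to C2, and these make up the ketene unit. C2 still bears its hydrogen and is singly bonded to C1. C1 still bears the trifluoromethyl group. C7 still bears its hydrogen and the phenoxy group, and as a doubly bonded carbon it is no longer a stereocentre. The phenoxy group now stands at the end of the chain, on the vinyl part.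

Counted from the minimum at the reactant end of the path, the energies are electronic, at B3LYP-D3(BJ)/def2-SVP in the gas phase; how far a bond has come is measured by the share made of its change in Wiberg bond order from end to end of the path. This step's barrier is 32.0 kcal/mol and its reaction energy -13.2 kcal/mol. The saddle point in numbers: C9-C7 2.09 Å (bond order 0.41).

The 632 steps of its class, computed alike, have a median of 59% for how far the breaking bond has come at the saddle point, and eight of ten lie between 56% and 63%; here it is 57%: this step lies at the lower edge of that span, within a point of its end. Of these steps the half with a reaction energy of -1.5 kcal/mol or under has its saddle points at a median of 58%, the other half at 60%: in this class the bonds have come less far at the saddle points of the steps with the lower reaction energies; this step is of the half with the lower reaction energies. Its class beside two others computed alike, in the order of their median reaction energies; each gives that median and the median of how far the bonds have come at the saddle points: a 1,3-dipolar cycloaddition of an azomethine imine to an alkyne, 57 steps: -58.7 kcal/mol, 24%; a [3,3]-sigmatropic rearrangement of an allylic imidate to an amide (the Overman type), 90 steps: -19.1 kcal/mol, 45%; this step's class, 632 steps: -1.5 kcal/mol, 59%. A next step of this step's class has 4 points to allow for around the class's median: eight of ten or more of its steps keep within that; less far the lower that next step's reaction energy.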